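`Clc1cccc([C:2](=[O:5])/[CH:8]=[CH:7]\[O:1][SiH3:6])c1`

Take the drawing first, and read off what sits on the reacting atoms. Si6 carries three hydrogens and is bonded to O1. O1 is attached to C7, which bears one hydrogen and is double-bonded to C8. C8 bears one hydrogen as well and is joined to C2. C2 is a carbonyl carbon: it holds O5 by a double bond and also carries the benzene ring, with its chlorine meta to that link.

Now see where the silyl group goes. Here is the step as drawn: `Clc1cccc([C:2](=[O:5])/[CH:8]=[CH:7]\[O:1][SiH3:6])c1>>Clc1cccc(/[C:2]([O:5][SiH3:6])=[CH:8]/[CH:7]=[O:1])c1`.

The step drawn here, read from left to right, is a 1,5-shift of a silyl group between the two oxygens of a silyl enol ether of a 1,3-dicarbonyl compound.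

You can read the changes straight off the two sides. O5-Si6 forms and O1-Si6 breaks. C2-C8 rises to a double bond and C7-O1 rises to a double bond, while O5-C2 drops to a single bond and C8-C7 drops to a single bond.

What would you expect from these structures alone? Silicon should slide from one oxygen to the other and be bound to both at the saddle point. The forecaster reasoned that silicon would tolerate an expanded coordination sphere. The forecaster argued that O5 could then bind while the bond to O1 is still largely intact. The forecaster reasoned that neither bond would lead, since the two oxygens are chemically similar and the bonds are of the same type. A single saddle should mark the path, with no intermediate on the way. The forecaster judged the energy balance close to neutral, so the transition state should lie roughly midway. For the barrier the forecaster argued that strong silicon-oxygen bonding in both partial bonds should ease the shift, and it guessed a definite figure.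

Now walk the path. Unless something else is named, an energy here is an electronic energy at B3LYP-D3(BJ)/def2-SVP in the gas phase, and a barrier is counted from the minimum at the reactant end of the path. By bond order is meant the Wiberg bond order in the IAO basis.

Watch Si6 through its two contacts, O5-Si6 and O1-Si6: at 1% of the stretch of the path in which the bonds change the electronic energy at B3LYP-D3(BJ)/def2-SVP in the gas phase is 0.3 kcal/mol above the minimum at the reactant end of the path, with O5-Si6 at 2.36 Å (bond order 0.16), O1-Si6 at 1.74 Å (0.68).

Where does the transition state lie? The transition state lies at 57% of the stretch of the path in which the bonds change. The blind forecast that the transition state would be central holds: judged by how far the bond changes have come at the transition state, 50% on average (under 40% early, over 60% late), the transition state is central; the per cent of the stretch says where it lies on the way, which is another measure.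

How high is the climb? The calculation finds a 5.8 kcal/mol barrier in electronic energy above the minimum at the reactant end of the path at ωB97M-V/def2-TZVP//B3LYP-D3(BJ)/def2-SVP in the gas phase. Beside it stands a 5.6 kcal/mol barrier in electronic energy above the minimum at the reactant end of the path at B3LYP-D3(BJ)/def2-SVP in the gas phase. The blind forecast of 17.0 kcal/mol for the barrier in electronic energy above the minimum at the reactant end of the path at B3LYP-D3(BJ)/def2-SVP in the gas phase lies 11.4 kcal/mol over the calculated value.

Where does each silicon-oxygen bond reach the midpoint of its change? O5-Si6 reaches half of its change at 49% of the stretch of the path in which the bonds change, and O1-Si6 reaches half of its change at 65% of that stretch. As for their sequence, the blind forecast that the two bonds would change together along the path has the numbers leaning against it: they put O5-Si6 ahead, though not by enough on every measure for a firm call.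

Look once more at Si6, through O5-Si6 and O1-Si6: at 99% of the stretch of the path in which the bonds change the electronic energy at B3LYP-D3(BJ)/def2-SVP in the gas phase is 1.1 kcal/mol above the minimum at the reactant end of the path, with O5-Si6 at 1.74 Å (bond order 0.67), O1-Si6 at 2.33 Å (0.18).

For the step as a whole, the calculation arrives at a reaction energy in electronic energy between the minima at the two ends of the path at B3LYP-D3(BJ)/def2-SVP in the gas phase that comes to 1.0 kcal/mol.

The blind forecast that the path would run in one stage holds: the path runs in one stage.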